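A: The forecaster thought at once of the four-membered ring. It stands on the left of the step as drawn: `COC[C@@H:7]1[C:2](=O)[CH:8]=[C:1]1OC>>COC/[CH:7]=[C:1](/OC)[CH:8]=[C:2]=O`.

As drawn, from left to right, this step is an electrocyclic ring opening of a cyclobutenone to a vinylketene.

B: What can be read off the drawing alone?

A: The ring holds C1, C2, C7 and C8. C2 carries the carbonyl oxygen, C1 the methoxy group and C7 the methoxymethyl group. C2-C7 breaks, and C2 ends as the central carbon of the ketene.

B: How did the forecaster reach a barrier from that?

A: The forecaster reasoned that the tension of the ring should ease the opening. It expected the lone pair of the methoxy group on C1 to help at the transition state as well. It inferred a figure for the barrier from those two thoughts.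

B: And the look of the transition state?

A: The forecaster pictured a synchronous transition state. It expected C2-C7 to lie between the reactant bond and the separated atoms, so it judged the transition state central.

B: Now the calculation. What are its terms for energy?

A: Unless something else is named, an energy here is a free energy (harmonic, 1 atm) at PBE0-D3(BJ)/def2-TZVP on geometries from B3LYP-D3(BJ)/def2-SVP in the gas phase, and a barrier is counted from the reactant at its lowest located minimum. The opening comes out with a barrier of 23.9 kcal/mol in free energy (harmonic, 1 atm) above the reactant at its lowest located minimum at PBE0-D3(BJ)/def2-TZVP//B3LYP-D3(BJ)/def2-SVP in the gas phase. The blind forecast of 26.0 kcal/mol for the barrier in free energy (harmonic, 1 atm) above the reactant at its lowest located minimum at PBE0-D3(BJ)/def2-TZVP//B3LYP-D3(BJ)/def2-SVP in the gas phase was 2.1 kcal/mol too high.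

B: What stands at the end of the step?

A: The two sides are separated by a 2.6 kcal/mol reaction energy in free energy (harmonic, 1 atm) between the separate, relaxed molecules of the two sides at PBE0-D3(BJ)/def2-TZVP//B3LYP-D3(BJ)/def2-SVP in the gas phase.

B: On to the ring bond that breaks. How long is it along the way?

A: The optimised path has C2-C7 measuring 1.58 Å at the reactant end of the path and C2-C7 measuring 2.19 Å at the transition state. The forecast of 2.15 Å for C2-C7 was 0.04 Å too short, which counts as a hit.

B: What do the two carbons of that bond carry?

A: By bond order is meant the Wiberg bond order in the IAO basis, by charge the IAO charge, at B3LYP-D3(BJ)/def2-SVP. The calculation pairs C2 with a charge of 0.37 e at the reactant end of the path with C2 with a charge of 0.41 e at the transition state. The other end shows C7 with a charge of -0.19 e at the reactant end of the path and C7 with a charge of -0.28 e at the transition state.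

B: How far have the bonds come at the saddle point?

A: The breaking bond appears as C2-C7 with a bond order of 0.36. The other three bonds of the change are C2-C8 with a bond order of 1.39, C1-C7 with a bond order of 1.29 and C8-C1 with a bond order of 1.27. In terms of progress, C2-C7 has covered 62% of the way to its product bond order.

B: Is there any intermediate stop on the path?

A: In the calculation, along the path the bonds change in one stage. The blind forecast that the transition state would be central does not hold: the transition state is late.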